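How high is the barrier for `O=[N+]([O-])c1ccc([C:5](=[O:9])/[CH:4]=[C:2](/C(F)(F)F)[O:6][SiH3:1])cc1>>O=[N+]([O-])c1ccc(/[C:5]([O:9][SiH3:1])=[CH:4]/[C:2](C(F)(F)F)=[O:6])cc1`, and what does its transition state look like?

Let us begin with what the forecaster could see: the two structures, the bonds that change, the level and the medium. It could see no number of the calculation.

Now read the drawing as it stands. On the left Si1 sits on O6, and O6 is bonded to C2, which bears the trifluoromethyl group. C2 is joined through C4 to C5, and C5 carries O9 and the nitrophenyl ring. On the right Si1 sits on O9, and the silyl group has three hydrogens on silicon and no other substituent. So O9-Si1 forms and O6-Si1 breaks. Along the chain the drawn double bonds trade places: C2-O6 rises to a double bond and C5-C4 rises to a double bond, while O9-C5 drops to a single bond and C4-C2 drops to a single bond.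

The step drawn here, read from left to right, is a 1,5-shift of a silyl group between the two oxygens of a silyl enol ether of a 1,3-dicarbonyl compound.

The forecaster pictured silicon bridging both oxygens at the transition state. It reasoned that silicon would become five-coordinate there, with the two oxygens roughly apical. The forecaster argued that such a transition state would involve no charge separation. It reasoned that no strong bond would break without compensation. The small silyl group should offer no resistance to five-coordination. The barrier was expected to be low, and the forecaster guessed a figure for it. Both silicon-oxygen distances should be stretched beyond a normal single bond and short of full separation. The forecaster expected O6-Si1 to be a little shorter than O9-Si1. In the forecaster's view, the transition state would be central.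

Now the calculation, starting from the saddle point. The optimised structure has a single imaginary frequency of 262i cm-1. The path runs in one stage.

Take the bond that silicon leaves. The reactant has O6-Si1 measuring 1.72 Å at the reactant end of the path. The saddle point shows O6-Si1 measuring 1.91 Å at the transition state. The forecast of 2.02 Å for O6-Si1 was 0.11 Å too long, which counts as a hit.

Then take the bond that silicon makes. The product has O9-Si1 measuring 1.72 Å at the product end of the path. Back at the saddle point there is O9-Si1 measuring 1.92 Å at the transition state. The forecast of 2.10 Å for O9-Si1 was 0.18 Å too long.

Set the two distances side by side. O9-Si1 at the transition state, 1.92 Å, and O6-Si1, 1.91 Å, are about the same. The motion across the saddle point can be read the same way: O9-Si1 makes up 50% of the stretching of the two forming and breaking bonds in the imaginary mode, and O6-Si1 makes up 50% of the stretching of the two forming and breaking bonds in the imaginary mode.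

Distances are one measure, and the electrons give another. By bond order is meant the Wiberg bond order in the IAO basis, by charge the IAO charge, at B3LYP-D3(BJ)/def2-SVP. Around silicon the saddle point carries O9-Si1 with a bond order of 0.46 at the transition state and O6-Si1 with a bond order of 0.46. Along the carbon chain the structure has C5-C4 with a bond order of 1.29 and C4-C2 with a bond order of 1.40. The two carbon-oxygen bonds of the chain come with C2-O6 with a bond order of 1.40 and O9-C5 with a bond order of 1.40.

How far has each silicon-oxygen bond come on its way? O9-Si1 has made 61% of its change in bond order, and O6-Si1 has made 39% of its change in bond order. On average the two forming and breaking bonds stand at 50% of their change in bond order. The blind forecast that the transition state would be central holds: the transition state is central.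

That leaves the energy of the step. Barriers are counted from the reactant at its lowest located minimum; unless something else is named they are given in free energy (low modes after Grimme, 1 atm), in the gas phase, at ωB97M-V/def2-TZVP//B3LYP-D3(BJ)/def2-SVP. Between the two sides the calculation has a reaction energy in free energy (low modes after Grimme, 1 atm) between the separate, relaxed molecules of the two sides at ωB97M-V/def2-TZVP//B3LYP-D3(BJ)/def2-SVP in the gas phase that comes to 0.3 kcal/mol.

Does the surrounding medium move the height? Going from the gas phase to the SMD (solvation model based on density) continuum model of acetonitrile at B3LYP-D3(BJ)/def2-SVP, in electronic energy, lowers the barrier, counted from the reactant at its lowest located minimum, by 1.3 kcal/mol. Going from the gas phase to the SMD (solvation model based on density) continuum model of toluene at B3LYP-D3(BJ)/def2-SVP, in electronic energy, moves the barrier, counted from the reactant at its lowest located minimum, by 0.4 kcal/mol, which counts as about the same.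

For the climb itself, with the saddle point and the minima on both sides kept as optimised at B3LYP-D3(BJ)/def2-SVP, the barrier in free energy (low modes after Grimme, 1 atm) above the reactant at its lowest located minimum in the gas phase comes to 7.1 kcal/mol at B3LYP-D3(BJ)/def2-SVP, 7.4 kcal/mol at B3LYP-D3(BJ)/def2-TZVP, 8.7 kcal/mol at M06-2X/def2-TZVP, 5.7 kcal/mol at PBE0-D3(BJ)/def2-SVP and 7.6 kcal/mol at ωB97M-V/def2-TZVP. The blind forecast of 16.0 kcal/mol for the barrier in free energy (low modes after Grimme, 1 atm) above the reactant at its lowest located minimum at ωB97M-V/def2-TZVP//B3LYP-D3(BJ)/def2-SVP in the gas phase was 8.4 kcal/mol too high.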